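Seeing `[Cl:8][c:4]1ncc2c(c1)c(cn2CCN(C)C)S(=O)(=O)c1ccccc1.c1(F)cc[c:7]([O-:6])cc1>>c1ccc(cc1)S(=O)(=O)c1cn(CCN(C)C)c2c1c[c:4]([O:6][c:7]1ccc(F)cc1)nc2.[Cl-:8]`, the forecaster thought of the ring nitrogen beside C4. In kind, the step is an attack of an anion at a halogen-bearing aromatic carbon.

In the substrate, chlorine stands on C4, a carbon of the six-membered ring, and C4 is bonded to the ring nitrogen. The five-membered ring carries a phenylsulfonyl group and, on its own nitrogen, a dimethylaminoethyl chain. In the product O6 is bonded to both C4 and C7, and chloride has left: C4-O6 forms and C4-Cl8 breaks.

The forecaster reasoned that the ring nitrogen could take up negative charge as O6 added to C4. The forecaster argued that the nitrogen of the five-membered ring would work against this. The forecaster reasoned that the phenylsulfonyl group should withdraw density and help to carry the developing charge. Phenoxide was thought to be a fairly weak nucleophile with its charge spread out. The forecaster concluded that the transition state should be reasonably late in forming C4-O6, with that bond well developed but long. The forecaster expected C4-Cl8 to be moderately stretched there, since the ring should absorb charge before chloride left.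

For the energy, the forecaster pictured the anion and the substrate bound by ion-dipole attraction in the gas phase. The forecaster reasoned that part of this binding would be given up at the transition state, because the charge should be more dispersed there. The forecaster thought that disturbing the aromatic ring would cost energy as well. The forecaster inferred a figure for the barrier from these two costs.

Now to the computed energies. Behind both energies and geometries stands a neural network potential, OrbMol v2. Barriers start from the partners' complex, in gas-phase electronic energy. The step shows a barrier that comes to 25.7 kcal/mol. The blind forecast of 18.0 kcal/mol for the barrier was 7.7 kcal/mol too low. The step as a whole comes with a -26.7 kcal/mol reaction energy between the two end minima, with the products still together as one complex. The start is one located arrangement of the partners, in one conformer, which need not be the lowest.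

Now the saddle point itself. Bond orders (Wiberg) and charges stem from GFN2-xTB. Between the partners, the 4-fluorophenoxide has given up electron density at the saddle point, and the substrate has taken up electron density at the saddle point. On the phenoxide side, the structure has a C7-O6 bond order of 1.16 in the transition state.

Turn to C4-O6. The structure has a C4-O6 bond order of 0.57 alongside C4-O6 measuring 1.69 Å at the transition state. The guess of 1.88 Å for C4-O6 came out 0.19 Å too long. For comparison, the computation returns C4-O6 at 1.38 Å at the path's product end.

Now C4-Cl8, with C4-Cl8 at 1.76 Å at the start of the path. Beside that stand a C4-Cl8 bond order of 0.86 in the transition state and C4-Cl8 measuring 1.82 Å at the saddle. The forecast of 2.10 Å for C4-Cl8 ended up 0.28 Å too long. The potential was fitted to ωB97M-V in def2-TZVPD. The energy of the saddle point was lowered by three tenths of a kcal/mol, to match DFT on steps of this kind.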